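The reactant `O=[C:4]=[C:3]=[C:2](O)[CH3:5]` is a short cumulated chain. C2 carries a hydroxyl group and the methyl carbon C5, and it is drawn with a double bond to C3. C3 has no substituent of its own and is drawn with a second double bond to C4, the carbon of the terminal carbonyl group. In the product `[H]/[O+]=[C-:2]/[C:3](=[C:4]=O)[CH3:5]` the methyl group sits on C3, C4 keeps its oxygen, and C2 is left with only the oxygen and C3 as neighbours, drawn with a formal negative charge next to a positively charged oxygen.

So the bookkeeping is brief. C5-C2 breaks and C5-C3 forms, a shift of a methyl group to the neighbouring carbon. C2-C3 drops to a single bond, and the bond from C2 to the hydroxyl oxygen rises to a double bond as drawn. The three carbons C2, C3 and C5 make up a ring of three atoms at the saddle point.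

That leaves some open questions. Where does the methyl carbon sit between its two partners at the saddle point? How far has each of the two bonds changed there? What does the chain itself look like at that geometry?

On the position of C5, the calculation gives this comparison: C5-C3 at the transition state, 1.96 Å, and C5-C2, 1.93 Å, are about the same. For what follows, the bond orders are of Wiberg's kind, in the IAO basis and the charges are IAO charges, at B3LYP-D3(BJ)/def2-SVP on the data set's geometries. The methyl carbon holds a C5-C3 bond order of 0.45 at the transition state and a C5-C2 bond order of 0.49. On how far each has come: C5-C3 has made 45% of its change in bond order, and C5-C2 has made 54% of its change in bond order. Does the saddle point look like the reactant or like the product? According to the calculation, this is a central transition state. In the chain the calculation finds a C2-C3 bond order of 1.37 at the transition state and a C4-C3 bond order of 1.72. Where does the charge lie in the three-membered ring? The calculation puts a charge of -0.32 e on C5 and a charge of -0.01 e on C2.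

Now the cost of the step. From here on, energies are given in electronic energy at B3LYP-D3/TZVP in the gas phase, unless something else is named, and a barrier is counted from the reactant as the data set optimised it on its own. The RGD1 data set gives the energies, at B3LYP-D3/TZVP; ours, on the set's geometries, are the bond orders and charges, at B3LYP-D3(BJ)/def2-SVP; the set assigned the saddle point to this reaction with a trained classifier, and it reports no path followed from it at a DFT level. How high is the climb for moving a methyl group over by one carbon? The calculation gives a barrier of 89.8 kcal/mol in electronic energy at B3LYP-D3/TZVP in the gas phase (above the reactant as the data set optimised it on its own). How do the two sides compare? The calculation gives a reaction energy of 27.1 kcal/mol in electronic energy at B3LYP-D3/TZVP in the gas phase (between the molecules of the two sides, each as the data set optimised it on its own). For the way back, the calculation gives a reverse barrier of 62.7 kcal/mol in electronic energy at B3LYP-D3/TZVP in the gas phase (above the product as the data set optimised it on its own).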